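The alkene `CC(=O)OC[C:7]1=[CH:4]CCC1` has two different carbons in its double bond. C7 carries the acetoxymethyl group and a ring methylene, and it has no hydrogen; C4 carries one hydrogen and the other ring methylene. Both carbons belong to a five-membered ring of carbon atoms, and the ester oxygen stands one carbon away from C7. The partner `[CH:2]#[N+:9][NH-:3]` is an open chain of three atoms: C2 at one end, N9 in the middle with a formal positive charge, and N3 at the other end with a formal negative charge. C2 and N3 each bear one hydrogen.

The two ends of this chain can add across C4 and C7 in two ways. One path, `[CH:2]#[N+:9][NH-:3].CC(=O)OC[C:7]1=[CH:4]CCC1>>CC(=O)OC[C@@:7]12CCC[C@@H:4]1[CH:2]=[N:9][NH:3]2`, forms C2-C4 and N3-C7, and the acetoxymethyl-bearing carbon stands at nitrogen in the product `CC(=O)OC[C@@]12CCC[C@@H]1C=NN2`. The rival path, `[CH:2]#[N+:9][NH-:3].CC(=O)OC[C:7]1=[CH:4]CCC1>>CC(=O)OC[C@@:7]12CCC[C@@H:4]1[NH:3][N:9]=[CH:2]2`, forms C2-C7 and N3-C4, and the acetoxymethyl-bearing carbon stands at carbon in the product `CC(=O)OC[C@:7]12[CH:2]=[N:9][NH:3][C@H:4]1CCC2`. Each product contains a new five-membered ring built from C2, N9, N3, C4 and C7. C4-C7 drops to a single bond in each product, and C2-N9, drawn triple in the reactant, is drawn double.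

The forecaster reasoned that C2 would be the nucleophilic end of the chain. It expected that the alkene would have its larger frontier coefficient at C4, the less substituted carbon. The forecaster argued that matching these coefficients would place C2 on C4 and N3 on C7. The forecaster reasoned as well that the carbon-carbon bond would form most tightly, and that C2 should therefore approach the carbon bearing only a hydrogen. Placing C2 on C7 would bring it into close contact with the acetoxymethyl group and the ring methylene. The forecaster judged that the ester oxygen would not reverse this preference. The forecaster expected that the path forming C2-C4 and N3-C7 would have the lower barrier, and it guessed a size for the gap between the two barriers.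

Unless something else is named, an energy here is an electronic energy at ωB97M-V/def2-TZVP on geometries from B3LYP-D3(BJ)/def2-SVP in the gas phase and a barrier is counted from the separated molecules. As to the two barriers, the blind forecast that the acetoxymethyl-bearing carbon at nitrogen path would have the lower barrier holds: the barrier in electronic energy above the separated molecules at ωB97M-V/def2-TZVP//B3LYP-D3(BJ)/def2-SVP in the gas phase on the acetoxymethyl-bearing carbon at carbon path, 6.9 kcal/mol, is higher than that on the acetoxymethyl-bearing carbon at nitrogen path, 5.7 kcal/mol. The blind forecast of 3.0 kcal/mol for the gap by which the acetoxymethyl-bearing carbon at nitrogen path would lie below the other, both barriers taken in electronic energy above the separated molecules at ωB97M-V/def2-TZVP//B3LYP-D3(BJ)/def2-SVP in the gas phase, came out 1.8 kcal/mol too large, which counts as a hit.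

Charges are IAO charges and bond orders are Wiberg bond orders in the IAO basis, at B3LYP-D3(BJ)/def2-SVP. The next question is how far each pair of new bonds has come at its saddle point, where the reacting atoms form a ring of five atoms on both paths. On the path that joins N3 to C7, the optimised saddle point shows C2-C4 at 2.31 Å and N3-C7 at 2.41 Å at the transition state of the acetoxymethyl-bearing carbon at nitrogen path. C2-C4 and N3-C7 are about equally far along at the transition state of the acetoxymethyl-bearing carbon at nitrogen path. The rival saddle point has C2-C7 at 2.34 Å and N3-C4 at 2.42 Å at the transition state of the acetoxymethyl-bearing carbon at carbon path. There, too, the picture is plain: at the transition state of the acetoxymethyl-bearing carbon at carbon path, C2-C7 and N3-C4 are about equally far along. Along the reaction coordinate, the transition state is early in both paths.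

The calculation sets the two saddle points against each other in energy: the barrier in electronic energy above the separated molecules at ωB97M-V/def2-TZVP//B3LYP-D3(BJ)/def2-SVP in the gas phase of the acetoxymethyl-bearing carbon at carbon path lies 1.2 kcal/mol above that of the acetoxymethyl-bearing carbon at nitrogen path. The acetoxymethyl-bearing carbon at nitrogen path is favoured over the acetoxymethyl-bearing carbon at carbon path, of the paths computed.

Charges come next, starting from the ends of the chain: the two paths are about the same in the charge on C2 and the charge on N3, all at the transition state. The alkene carbons are where the paths can be set side by side. The saddle point that joins N3 to C7 has C4 with a charge of -0.16 e at the transition state of the acetoxymethyl-bearing carbon at nitrogen path and C7 with a charge of -0.01 e. The saddle point that joins C2 to C7 has C7 with a charge of -0.03 e at the transition state of the acetoxymethyl-bearing carbon at carbon path and C4 with a charge of -0.11 e.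

For the products, the reaction energy in electronic energy between the separate, relaxed molecules of the two sides at ωB97M-V/def2-TZVP//B3LYP-D3(BJ)/def2-SVP in the gas phase on the acetoxymethyl-bearing carbon at nitrogen path, -72.2 kcal/mol, is lower than that on the acetoxymethyl-bearing carbon at carbon path, -69.0 kcal/mol. For the method that supplied the geometries, the barrier in electronic energy above the separated molecules at B3LYP-D3(BJ)/def2-SVP in the gas phase on the acetoxymethyl-bearing carbon at nitrogen path, 0.5 kcal/mol, is lower than that on the acetoxymethyl-bearing carbon at carbon path, 3.1 kcal/mol.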